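`CO[C:7](C)=[C:4]=O.FC(F)[CH:1]=[O:2]>>CO[C@@:7]1(C)[C:4](=O)[O:2][C@H:1]1C(F)F`

`CO[C:7](C)=[C:4]=O.CCC[CH:1]=[O:2]>>CCC[C@@H:1]1[C@:7](C)(OC)[C:4](=O)[O:2]1`

The two reactions shown share their class: either one, taken from left to right as drawn, is a [2+2] cycloaddition of a ketene with a carbonyl compound to a beta-lactone.

The single change between the two structures is the group on C1: a difluoromethyl group in the difluoromethyl member, a propyl group in the propyl member. The left-hand side of each reaction holds two separate molecules. One is the ketene, in which C7 carries a methoxy group and a methyl group and is double-bonded to C4, and this partner is identical in both members. The other is an aldehyde, in which C1 is double-bonded to O2 and carries one hydrogen and the changed group. The right-hand side of each reaction holds one molecule, a beta-lactone whose four-membered ring runs C7, C4, O2, C1. Two bonds stand on the right-hand side that are absent on the left: C7-C1 forms, and C4-O2 forms. Of the two double bonds between these ring atoms, C7-C4 drops to a single bond, and C1-O2 drops to a single bond. On both sides the changed group is attached directly to C1, an atom whose bonds change: on the left to the aldehyde carbon, on the right to the ring carbon between C7 and O2.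

One definition serves both members: right-hand side less left-hand side, taken between the separate, relaxed molecules of the two sides; lower means more negative or less positive, and a lower member is named only where the two differ by more than 1.0 kcal/mol; the reaction energies compared are electronic ones, from the single level B3LYP-D3(BJ)/def2-SVP; reactants and products keep their gas-phase structures, and the solvent model is applied to these in a single-point calculation. The difluoromethyl member has a reaction energy of -47.4 kcal/mol in the gas phase, the propyl member one of -42.7 kcal/mol; the difluoromethyl member's reaction energy is the lower of the two, by 4.7 kcal/mol. In a conductor-like polarizable continuum model of toluene the difluoromethyl member shows a reaction energy of -47.5 kcal/mol, the propyl member one of -42.1 kcal/mol; the two differ by 5.4 kcal/mol, with the difluoromethyl member the lower. Subtracting the difluoromethyl member's reaction energy from the propyl member's gives the energy of a formal exchange: the propyl member's reaction forwards, the difluoromethyl member's backwards. On going from the gas phase to the conductor-like model of toluene the reaction energy of the difluoromethyl member shifts by -0.1 kcal/mol, the one of the propyl member by +0.6 kcal/mol; the difference between the two changes by 0.7 kcal/mol, from +4.7 kcal/mol to +5.4 kcal/mol. The count for this class covers 461 pairs built from 357 reactions: one reaction energy shifts by 0.2 kcal/mol and a pair's difference by 0.2 kcal/mol (median sizes); in eight pairs out of ten the difference changes by 0.4 kcal/mol at most; 393 pairs can be ranked in the gas phase, and in the conductor-like model of toluene the ranking is unchanged in 387, reversed in none and lost, as too close, in 6; this pair was itself counted. For one more pair from the class, take the difference in the conductor-like model of toluene to be its value in the gas phase: within 0.4 kcal/mol of that value eight times out of ten; the ranking is kept in 387 of 393 ranked pairs; in this class one reaction energy alone shifts no more than a difference changes: 0.2 kcal/mol against 0.2 kcal/mol in the median; the counts compare one setting with the other and give no verdict on the continuum model. Held against that rule, this pair's difference changes by 0.7 kcal/mol, outside the rule's 0.4 kcal/mol; and the difluoromethyl member keeps the lower reaction energy from the gas phase to the conductor-like model of toluene.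

How often such an estimate holds was counted on some computed cases of the class; for further cases it may hold less often.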